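`C[C:4](C)=[N:1][C:9](=O)[O:3]N`

Notes to self on the four-atom ring. At the saddle point the reacting atoms C4, N1, C9 and O3 form a ring of four atoms, and every bond that changes lies in it. The starting structure is `C[C:4](C)=[N:1][C:9](=O)[O:3]N`. C4 carries two methyl groups and is drawn with a double bond to N1. N1 is joined to the carbonyl carbon C9, and C9 holds O3, which bears the amino group. The product is `C[C:4](C)([N:1]=[C:9]=O)[O:3]N`.

Reading the two drawings against each other: C4-O3 forms. C9-O3 breaks. C4-N1 drops to a single bond. C9-N1 rises to a double bond. So the aminooxy group moves from C9 over to C4, and what stays on N1 is an isocyanate group. The atom count is unchanged, one molecule in and one molecule out.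

What is open: how high is the climb to that ring, how do the two ends of the path compare in energy, and how does each number move when the level is changed?

Convention for everything below: the level is B3LYP-D3(BJ)/def2-SVP in the gas phase and the energies are given in electronic energy, unless something else is named; a barrier is counted from the minimum at the reactant end of the path. The saddle point and both minima were optimised at that level; the other levels are single points on those structures.

Starting with the geometry's own level, the calculation gives a barrier of 37.5 kcal/mol in electronic energy above the minimum at the reactant end of the path at B3LYP-D3(BJ)/def2-SVP in the gas phase. For the two ends of the path it gives a reaction energy in electronic energy between the minima at the two ends of the path at B3LYP-D3(BJ)/def2-SVP in the gas phase that comes to -1.5 kcal/mol.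

Next, the same functional and basis set with the dispersion term taken off. The calculation gives a barrier of 38.5 kcal/mol in electronic energy above the minimum at the reactant end of the path at B3LYP/def2-SVP//B3LYP-D3(BJ)/def2-SVP in the gas phase. Alongside it comes a reaction energy in electronic energy between the minima at the two ends of the path at B3LYP/def2-SVP//B3LYP-D3(BJ)/def2-SVP in the gas phase that comes to -0.5 kcal/mol. On what the term does here, at B3LYP-D3(BJ)/def2-SVP, in electronic energy, the D3(BJ) dispersion term moves the barrier, counted from the minimum at the reactant end of the path, by 0.9 kcal/mol, which counts as about the same.

Then the other functional with its own basis set. The calculation gives a barrier of 41.9 kcal/mol in electronic energy above the minimum at the reactant end of the path at M06-2X/def2-TZVP//B3LYP-D3(BJ)/def2-SVP in the gas phase. The ends of the path show a reaction energy in electronic energy between the minima at the two ends of the path at M06-2X/def2-TZVP//B3LYP-D3(BJ)/def2-SVP in the gas phase that comes to -2.3 kcal/mol. As for the shift against the geometry's own level, going from B3LYP-D3(BJ)/def2-SVP to M06-2X/def2-TZVP//B3LYP-D3(BJ)/def2-SVP, in electronic energy in the gas phase, raises the barrier, counted from the minimum at the reactant end of the path, by 4.4 kcal/mol.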